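In `[nH]1c2[n:3]cc(Cl)cc2c(C2=NCCN2)c1Cc1ccccc1.[CH3:4][Br:8]>>N1CCNC=1c1c2cc(c[n+:3](c2[nH]c1Cc1ccccc1)[CH3:4])Cl.[Br-:8]` the substrate is a six-membered ring fused to a five-membered ring. The ring with the chlorine holds N3, which carries no hydrogen. One ring neighbour of N3 is a fusion carbon, bonded also to the nitrogen of the five-membered ring, and that nitrogen bears a hydrogen. The other neighbour of N3 is a ring carbon with one hydrogen, joined in turn to the carbon with the chlorine. The benzyl group stands on the five-membered ring. C4 bears three hydrogens and Br8.

Between the two sides N3-C4 forms and C4-Br8 breaks. In the product N3 carries a formal positive charge and Br8 is a bromide anion. The change drawn is a substitution of halide by the ring nitrogen of a pyridine-type ring.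

How high is the barrier of this step, and what does its number count?

The source of both energies and geometries is a neural network potential named OrbMol v2. Throughout, the measure is gas-phase electronic energy, from the separate molecules, where nothing else is named. The step has a barrier that comes to 29.2 kcal/mol above the isolated molecules, in electronic energy. The path began from a single starting conformer.

Does that number stay the same when the kind of energy changes? The treatment of low modes after Grimme places each vibration's entropy between that of a harmonic oscillator and that of a free rotor, the softer vibrations nearer the rotor, and leaves zero-point energy and enthalpy harmonic. With that treatment, on the scale of free energy (1 atm, 298 K, low modes after Grimme), the barrier from the isolated molecules is 12.3 kcal/mol above its value in electronic energy. The step then has a barrier that comes to 41.5 kcal/mol above the separate molecules, in free energy.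

Is there a second zero for the count? The substrate and the bromomethane also stand as one pair, a minimum of its own on the reactant side. The step then has a barrier that comes to 32.7 kcal/mol above the complex of both partners, in electronic energy. Put as a gap between the two zeros, counting from the complex of the two partners instead of the isolated molecules adds 3.5 kcal/mol to the electronic barrier. Alongside these stands a barrier that comes to 34.5 kcal/mol above the complex of both partners, in free energy. The potential was built to copy ωB97M-V/def2-TZVPD.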